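`[H]/N=[C:2](/[N:3]=[N:6]/C)[O:7]C`

Let us put the ring on the board before anything else: at the saddle point the reacting atoms C2, N3, N6 and O7 form a ring of four atoms. We draw the reactant `[H]/N=C(/N=N/C)OC` and beside it, with labels, `[H]/N=[C:2](/[N:3]=[N:6]/C)[O:7]C`. C2 carries the imine nitrogen with its hydrogen, the methoxy oxygen O7, and N3. N3 is double-bonded to N6, and N6 carries a methyl group. Now the product, `C[N:6]([N:3]=[C:2]=N)[O:7]C`. The methoxy group sits on N6, and C2 holds two double bonds, one to N3 and one to the outer nitrogen.

What has to happen, read from the two drawings? O7-N6 forms. C2-O7 breaks. N3-N6 drops to a single bond, and C2-N3 rises to a double bond. The methoxy group walks from carbon across N3 to the far nitrogen, all in the same step, and the hydrogen and both methyl groups keep their places.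

That leaves us with the questions we care about. How high is the climb to this four-atom ring? Where does the product lie against the reactant? And how far does each number depend on the level at which we ask for it?

We need a convention before any energy goes on the board: barriers are counted from the minimum at the reactant end of the path; unless something else is named they are given in electronic energy, in the gas phase, at B3LYP-D3(BJ)/def2-SVP. The saddle point and the minima on both sides were optimised at that level, and every other level we write down is a single point on those geometries.

At the geometry's own level we write a 67.7 kcal/mol barrier in electronic energy above the minimum at the reactant end of the path at B3LYP-D3(BJ)/def2-SVP in the gas phase. For the product side the same calculation returns a reaction energy in electronic energy between the minima at the two ends of the path at B3LYP-D3(BJ)/def2-SVP in the gas phase that comes to 29.9 kcal/mol.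

Now we turn to the single points. The next entry on the board is a 79.7 kcal/mol barrier in electronic energy above the minimum at the reactant end of the path at M06-2X/def2-TZVP//B3LYP-D3(BJ)/def2-SVP in the gas phase. As for the shift, set against B3LYP-D3(BJ)/def2-SVP, M06-2X/def2-TZVP//B3LYP-D3(BJ)/def2-SVP raises the barrier, counted from the minimum at the reactant end of the path, by 12.0 kcal/mol, both in electronic energy in the gas phase. Beside it goes a reaction energy in electronic energy between the minima at the two ends of the path at M06-2X/def2-TZVP//B3LYP-D3(BJ)/def2-SVP in the gas phase that comes to 33.2 kcal/mol.

The remaining level gives us a 75.9 kcal/mol barrier in electronic energy above the minimum at the reactant end of the path at ωB97M-V/def2-TZVP//B3LYP-D3(BJ)/def2-SVP in the gas phase. For the two ends of the path we note a reaction energy in electronic energy between the minima at the two ends of the path at ωB97M-V/def2-TZVP//B3LYP-D3(BJ)/def2-SVP in the gas phase that comes to 34.3 kcal/mol. And for the barrier, set against B3LYP-D3(BJ)/def2-SVP, ωB97M-V/def2-TZVP//B3LYP-D3(BJ)/def2-SVP raises the barrier, counted from the minimum at the reactant end of the path, by 8.2 kcal/mol, both in electronic energy in the gas phase.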